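I start with the groups on the reacting atoms. In `CC(=O)[CH:5]=[N+:8]=[N-:2]`, C5 carries the acetyl group and one hydrogen, and N8 and N2 run on from it. In `C/[CH:7]=[CH:4]/C1CCC1`, C4 carries the cyclobutyl group and C7 carries the methyl group. The product side is `CC(=O)[C@@H:5]1[N:8]=[N:2][C@@H:7](C)[C@@H:4]1C1CCC1`. Two bonds form: C5-C4 and N2-C7. C5-N8 drops to a single bond. C4-C7 drops to a single bond. The product holds a five-membered ring.

As drawn, from left to right, this step is a 1,3-dipolar cycloaddition of a diazo compound to an alkene.

The forecaster reasoned that the acetyl group would lower the frontier orbitals of the dipole. The forecaster judged the alkene an electron-neutral partner with a moderate electronic match. It expected substitution on both alkene carbons to raise the barrier. The forecaster argued that two pi bonds traded for two sigma bonds would make the step strongly exothermic.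

Now I need an energy. What follows is electronic energy at ωB97M-V/def2-TZVP on geometries from B3LYP-D3(BJ)/def2-SVP in the gas phase, with each barrier counted from the separated molecules, wherever nothing else is named. I commit to the first number: the calculation gives a barrier of 21.1 kcal/mol in electronic energy above the separated molecules at ωB97M-V/def2-TZVP//B3LYP-D3(BJ)/def2-SVP in the gas phase. The blind forecast of 15.0 kcal/mol for the barrier in electronic energy above the separated molecules at ωB97M-V/def2-TZVP//B3LYP-D3(BJ)/def2-SVP in the gas phase turned out 6.1 kcal/mol too low.

Next I change the kind of energy. Zero-point energy is the vibrational energy that a molecule keeps at absolute zero. With that term in, I get a barrier of 22.4 kcal/mol in electronic energy with zero-point energy above the separated molecules at ωB97M-V/def2-TZVP//B3LYP-D3(BJ)/def2-SVP in the gas phase. Enthalpy is next, and I write down a barrier of 21.8 kcal/mol in enthalpy above the separated molecules at ωB97M-V/def2-TZVP//B3LYP-D3(BJ)/def2-SVP in the gas phase. Free energy brings a barrier of 35.4 kcal/mol in free energy (harmonic, 1 atm) above the separated molecules at ωB97M-V/def2-TZVP//B3LYP-D3(BJ)/def2-SVP in the gas phase. The low modes and the standard state come up next, and I note a barrier of 34.2 kcal/mol in free energy (low modes after Grimme, 1 M) above the separated molecules at ωB97M-V/def2-TZVP//B3LYP-D3(BJ)/def2-SVP in the gas phase.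

Now I hold the geometries still and change the level. One set of structures, the saddle point and the minima on both sides as optimised at B3LYP-D3(BJ)/def2-SVP, gives a barrier in electronic energy above the separated molecules in the gas phase of 16.8 kcal/mol at B3LYP-D3(BJ)/def2-SVP, 25.5 kcal/mol at B3LYP/6-31G(d), 20.2 kcal/mol at B3LYP-D3(BJ)/def2-TZVP, 19.3 kcal/mol at PBE0-D3(BJ)/def2-TZVP and 21.1 kcal/mol at ωB97M-V/def2-TZVP.

The solvent comes after that. I take acetonitrile first: going from the gas phase to the SMD (solvation model based on density) continuum model of acetonitrile at B3LYP-D3(BJ)/def2-SVP, in electronic energy, raises the barrier, counted from the separated molecules, by 1.2 kcal/mol. I turn to toluene: going from the gas phase to the SMD (solvation model based on density) continuum model of toluene at B3LYP-D3(BJ)/def2-SVP, in electronic energy, raises the barrier, counted from the separated molecules, by 1.2 kcal/mol.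

Where does the step lead? I note a -26.9 kcal/mol reaction energy in electronic energy between the minima at the two ends of the path at ωB97M-V/def2-TZVP//B3LYP-D3(BJ)/def2-SVP in the gas phase. Then comes a -31.8 kcal/mol reaction energy in electronic energy between the separate, relaxed molecules of the two sides at ωB97M-V/def2-TZVP//B3LYP-D3(BJ)/def2-SVP in the gas phase. The blind forecast of -36.0 kcal/mol for the reaction energy in electronic energy between the separate, relaxed molecules of the two sides at ωB97M-V/def2-TZVP//B3LYP-D3(BJ)/def2-SVP in the gas phase turned out 4.2 kcal/mol too low.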